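The bonds to be made and broken can be read from the reaction as drawn, `COCN1[CH2:1][CH:7]=[CH:9][CH2:5]1>>COCn1[cH:1][cH:7][cH:9][cH:5]1.[H][H]`. H1-H5 forms, and it is the one new bond of the step. H1-C1 and C5-H5 break. Both hydrogens come from the reactant `COCN1[CH2:1][CH:7]=[CH:9][CH2:5]1`, a five-membered ring of four carbons and one nitrogen that bears the methoxymethyl group. C1 and C5 are the two ring carbons bonded to that nitrogen, and each carries two hydrogens as drawn. C7 and C9 are the remaining ring carbons, joined by the one double bond of the ring, with C7 bonded to C1 and C9 bonded to C5. H1 and H5 start on different carbons, and those carbons are linked through the nitrogen on one side and through C7 and C9 on the other.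

Each of C1 and C5 gives up one hydrogen and keeps one, so each has a valence to fill. The product `COCn1[cH:1][cH:7][cH:9][cH:5]1` shows how it is filled: its ring is a pyrrole, and written with alternating bonds it has double bonds at C1-C7 and C9-C5 and a single bond at C7-C9. So C1-C7 rises to a double bond, C9-C5 rises to a double bond, and C7-C9 drops to a single bond. The methoxymethyl group and the nitrogen keep their bonds as drawn, and the second product `[H][H]` is made of H1 and H5 alone. Six bonds change in this one step, three by forming or breaking and three by order. The structures leave one question open: how high is the saddle point that links these two ends of the path?

No structure was relaxed in a solvent: each number there rests on single points at the gas-phase geometries and is set against the gas phase; energies are electronic, at B3LYP-D3(BJ)/def2-SVP, the barrier counted from the minimum at the reactant end of the path; 0.5 kcal/mol or less counts as about the same. The calculation gives this saddle point a barrier of 46.8 kcal/mol in the gas phase. Acetonitrile lowers the barrier by 0.9 kcal/mol in the conductor-like model and lowers it by 0.9 kcal/mol in SMD. Toluene lowers the barrier by 0.5 kcal/mol in the conductor-like model and lowers it by 0.2 kcal/mol in SMD: both count as about the same as in the gas phase. Between the two solvents in the conductor-like model the barrier differs by 0.4 kcal/mol, which counts as about the same. By charge is meant the IAO charge. The named atoms are the hydrogens H1 and H5, the ring carbons C1 and C5 that carry them, and the ring carbons C7 and C9; at these atoms H1-H5 forms, H1-C1 and C5-H5 break, C1-C7 and C9-C5 rise to double bonds, and C7-C9 drops to a single bond. At the transition state the named atoms bear 0.21 e less charge, signs aside, than at the reactant end of the path. Of every 100 steps computed alike whose named atoms bear over 0.10 e less charge, signs aside, at the transition state, acetonitrile in the conductor-like model lowers the barrier in 31, leaves it about the same in 35 and raises it in 34: this step is one of the 31 with the lower barrier; in SMD acetonitrile lowers this step's barrier.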